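Read as drawn, `C1=C(c2ccccc2)CC[N:3](C2CCC2)C1.C=C[CH2:8][Br:7]>>C=C[CH2:8][N@+:3]1(C2CCC2)CC=C(c2ccccc2)CC1.[Br-:7]` puts a cyclobutyl group and two ring carbons on N3, and a vinyl group and Br7 on C8. The substrate is a six-membered ring with one double bond in it, and a phenyl group sits on one carbon of that double bond. In the allyl bromide, the double bond lies at the far end of the three-carbon chain from Br7. Between the two sides, N3-C8 forms and C8-Br7 breaks. In the product N3 bears four carbon substituents and a formal positive charge, while Br7 stands apart as bromide.

In kind, the step is an SN2 attack on an alkyl halide by a tertiary amine.

From these structures the forecaster reasoned that two neutral partners would have to separate charge, and that the barrier should owe its height to that separation. The forecaster judged N3 a fairly good nucleophile, and it thought one allylic ring arm would weaken it only mildly. The forecaster thought that the vinyl group on C8 would stabilise that carbon at the transition state. The forecaster judged that the cyclobutyl group on N3 would offset this help and would lengthen N3-C8 in the transition state. It reasoned that separating charge would call for a late transition state with C8-Br7 strongly stretched.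

Now the geometry. The calculation gives C8-Br7 measuring 1.96 Å at the start of the path. The saddle point has 1.97 Å for N3-C8 and 2.58 Å for C8-Br7 at the saddle point. In the product, the new bond reaches N3-C8 measuring 1.52 Å at the product end. For the forming bond, the blind guess of 2.08 Å for N3-C8 at the transition state turned out 0.11 Å too long. The guess of 2.50 Å for C8-Br7 was 0.08 Å too short.

GFN2-xTB supplied the Wiberg bond orders and the charges. How far has each bond changed at the transition state? The optimised structure carries N3-C8 with a bond order of 0.37 in the transition state and C8-Br7 with a bond order of 0.42. Which partner gives electrons? The substrate has given up charge at the transition state, and the allyl bromide has taken up charge at the transition state.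

How high does the saddle point stand? The source of both energies and geometries is the neural network potential OrbMol v2. Gas-phase electronic energy is meant, counted from the two partners' complex, unless said otherwise. The step has a barrier that comes to 25.2 kcal/mol. On the height, the blind guess of 15.0 kcal/mol for the barrier turned out 10.2 kcal/mol too low. The path was followed from a single starting conformer. The potential imitates ωB97M-V with def2-TZVPD.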